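Read from the drawn structures, the two partners of this step are a ketene, `[CH2:6]=[C:4]=[O:10]`, and an amidine that carries an imine arm, `[H]/[N:2]=[C:5]([NH2:9])/C=N/[H]`. In the ketene the central carbon C4 is doubly bonded on one side to O10 and on the other to the methylene carbon C6. In the second molecule C5 bears three neighbours: the amino nitrogen N9, the imino nitrogen N2 with its hydrogen H2, and the carbon of the imine arm, which takes no part in the change. The labelled reaction is `[O:10]=[C:4]=[CH2:6].[H]/N=C/[C:5](=[N:2]/[H])[NH2:9]>>[H]/N=C/[C:5]#[N:2].[CH3:6][C:4](=[O:10])[NH2:9]`.

The products, `[H]/N=C/[C:5]#[N:2]` and `[CH3:6][C:4]([NH2:9])=[O:10]`, fix what has to happen. The amino group leaves C5 for the ketene carbon: C4-N9 forms and N9-C5 breaks. The hydrogen on N2 goes to the methylene end: C6-H2 forms and H2-N2 breaks. Within the amidine C5-N2 rises to a triple bond, which leaves a cyano group, and in the ketene C6-C4 drops to a single bond, which leaves the methyl group of an amide. At the saddle point six of the seven named atoms form a ring, and one of the changing bonds lies outside it.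

The saddle point and the minima on both sides were optimised at B3LYP-D3(BJ)/def2-SVP in the gas phase; each other level enters as a single point on those structures. Two questions are open. How high is the barrier of this double transfer at the level of the geometries, and what does each other level give for it? How does the energy of the two products stand against that of the two reactants? A convention comes before any energy: what follows is electronic energy at B3LYP-D3(BJ)/def2-SVP in the gas phase wherever nothing else is named, with each barrier counted from the separated molecules.

For the climb to the saddle point, keeping the structures of the saddle point and of the minima on both sides as B3LYP-D3(BJ)/def2-SVP gave them, the barrier in electronic energy above the separated molecules in the gas phase is 23.6 kcal/mol at B3LYP-D3(BJ)/def2-SVP, 28.9 kcal/mol at B3LYP/def2-SVP, 30.2 kcal/mol at M06-2X/def2-TZVP and 30.7 kcal/mol at ωB97M-V/def2-TZVP.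

The reaction energies are taken in the same order of levels. The geometry's own level yields a reaction energy in electronic energy between the separate, relaxed molecules of the two sides at B3LYP-D3(BJ)/def2-SVP in the gas phase that comes to -15.3 kcal/mol. The single point that comes next has a reaction energy in electronic energy between the separate, relaxed molecules of the two sides at B3LYP/def2-SVP//B3LYP-D3(BJ)/def2-SVP in the gas phase that comes to -15.9 kcal/mol. The third level returns a reaction energy in electronic energy between the separate, relaxed molecules of the two sides at M06-2X/def2-TZVP//B3LYP-D3(BJ)/def2-SVP in the gas phase that comes to -16.6 kcal/mol. From the fourth comes a reaction energy in electronic energy between the separate, relaxed molecules of the two sides at ωB97M-V/def2-TZVP//B3LYP-D3(BJ)/def2-SVP in the gas phase that comes to -16.8 kcal/mol.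

There remain the shifts of the barrier against the geometry's own level, one level after another. Set against B3LYP-D3(BJ)/def2-SVP, B3LYP/def2-SVP//B3LYP-D3(BJ)/def2-SVP raises the barrier, counted from the separated molecules, by 5.3 kcal/mol, both in electronic energy in the gas phase. Set against B3LYP-D3(BJ)/def2-SVP, M06-2X/def2-TZVP//B3LYP-D3(BJ)/def2-SVP raises the barrier, counted from the separated molecules, by 6.6 kcal/mol, both in electronic energy in the gas phase. Set against B3LYP-D3(BJ)/def2-SVP, ωB97M-V/def2-TZVP//B3LYP-D3(BJ)/def2-SVP raises the barrier, counted from the separated molecules, by 7.1 kcal/mol, both in electronic energy in the gas phase.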